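In `[CH2:3]=[N+:6]([O-:9])c1ccccc1` the phenyl ring stands on N6, which also carries the methylene end C3 and the oxygen O9. In `[CH2:5]=[CH:8]C(=O)OC` the methoxycarbonyl group stands on C8, and C5 is the methylene end of the double bond C8-C5. The reaction as drawn is `c1ccc([N+:6](=[CH2:3])[O-:9])cc1.COC(=O)[CH:8]=[CH2:5]>>COC(=O)[C@@H:8]1[CH2:3][N:6](c2ccccc2)[O:9][CH2:5]1`. As drawn, from left to right, this step is a 1,3-dipolar cycloaddition of a nitrone to an alkene. Two bonds form, C3-C8 and O9-C5, and a five-membered ring closes through C3, N6, O9, C5 and C8. C3-N6 drops to a single bond, and C8-C5 drops to a single bond.

The forecaster reasoned that two sigma bonds gained for two pi bonds would leave a net release of energy. It thought the lost delocalization of the nitrone and the lost conjugation of the phenyl ring with nitrogen would cut into that gain. The forecaster reasoned that the ester group would polarize the double bond and make C5 the more electrophilic site. It mistook C3 for the more nucleophilic end of the dipole, which in a nitrone is the oxygen. From that mistaken premise, the forecaster judged the union of C3 with C8 and O9 with C5 to be the less polarity-favoured sense. That supposed mismatch should raise the barrier, it thought, and the partial loss of phenyl conjugation should raise it as well.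

How high is the saddle point? Unless something else is named, an energy here is an electronic energy at ωB97M-V/def2-TZVP on geometries from B3LYP-D3(BJ)/def2-SVP in the gas phase and a barrier is counted from the separated molecules. The transition state computed for this step is the exo one. The saddle point carries a barrier of 5.8 kcal/mol at ωB97M-V/def2-TZVP//B3LYP-D3(BJ)/def2-SVP in the gas phase, in electronic energy, above the separated molecules. The blind forecast of 12.5 kcal/mol for the barrier in electronic energy above the separated molecules at ωB97M-V/def2-TZVP//B3LYP-D3(BJ)/def2-SVP in the gas phase proved 6.7 kcal/mol too high.

Zero-point energy enters next, with a barrier of 7.4 kcal/mol at ωB97M-V/def2-TZVP//B3LYP-D3(BJ)/def2-SVP in the gas phase, in electronic energy with zero-point energy, above the separated molecules. Enthalpy gives a barrier of 6.9 kcal/mol at ωB97M-V/def2-TZVP//B3LYP-D3(BJ)/def2-SVP in the gas phase, in enthalpy, above the separated molecules. Harmonic free energy gives a barrier of 20.2 kcal/mol at ωB97M-V/def2-TZVP//B3LYP-D3(BJ)/def2-SVP in the gas phase, in free energy (harmonic, 1 atm), above the separated molecules. For that passage to free energy, at B3LYP-D3(BJ)/def2-SVP in the gas phase, free energy (harmonic, 1 atm) in place of electronic energy raises the barrier, counted from the separated molecules, by 14.4 kcal/mol. Low modes after Grimme give a barrier of 21.3 kcal/mol at ωB97M-V/def2-TZVP//B3LYP-D3(BJ)/def2-SVP in the gas phase, in free energy (low modes after Grimme, 1 atm), above the separated molecules. A standard state names the reference to which a free energy refers: a fixed pressure for a gas, a fixed molar concentration for a dissolved species. On the molar standard state, harmonic free energy comes to a barrier of 18.3 kcal/mol at ωB97M-V/def2-TZVP//B3LYP-D3(BJ)/def2-SVP in the gas phase, in free energy (harmonic, 1 M), above the separated molecules. With low modes after Grimme, the same standard state has a barrier of 19.4 kcal/mol at ωB97M-V/def2-TZVP//B3LYP-D3(BJ)/def2-SVP in the gas phase, in free energy (low modes after Grimme, 1 M), above the separated molecules.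

Where does the step lead? The path closes with a -32.2 kcal/mol reaction energy at ωB97M-V/def2-TZVP//B3LYP-D3(BJ)/def2-SVP in the gas phase, in electronic energy, between the minima at the two ends of the path. Its counterpart is a -27.0 kcal/mol reaction energy at B3LYP-D3(BJ)/def2-SVP in the gas phase, in electronic energy, between the minima at the two ends of the path. The step has a -38.3 kcal/mol reaction energy at ωB97M-V/def2-TZVP//B3LYP-D3(BJ)/def2-SVP in the gas phase, in electronic energy, between the separate, relaxed molecules of the two sides. The blind forecast of -34.0 kcal/mol for the reaction energy in electronic energy between the separate, relaxed molecules of the two sides at ωB97M-V/def2-TZVP//B3LYP-D3(BJ)/def2-SVP in the gas phase proved 4.3 kcal/mol too high.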